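Take the groups on the drawing, `CO[C:7](/[CH:4]=[N:5]/C)=[N+:8]=[N-:1]>>CO[c:7]1[cH:4][n:5](C)[n:1][n:8]1`: a methyl group sits on N5, a methoxy group on C7, and C4 carries one hydrogen. As drawn, from left to right, this step is a ring closure of an alpha-diazoimine to a 1,2,3-triazole. What do you have on the left? An open chain: C7 bears the diazo unit, with N8 joined to it and N1 at the end; N8 carries the formal plus charge and N1 the formal minus charge. C7 is bonded to C4, and C4 is double-bonded to the imine nitrogen N5. What do you have on the right? A five-membered ring, the triazole, with no formal charge on any atom. Which bond is new? N5-N1, and it closes the ring. Which bond is gone? None, as you can see from the drawing. In the drawn ring, N5-C4 and C7-N8 drop to single bonds and C4-C7 rises to a double bond. Each reaction energy is taken between the reactant and the product, each at its lowest located minimum; the energies are electronic, in the gas phase; the two levels differ in how the energy is computed, not in the structures: the geometries are those of B3LYP-D3(BJ)/def2-SVP. For this step the calculation gives a reaction energy of -32.5 kcal/mol at B3LYP-D3(BJ)/def2-SVP and of -29.7 kcal/mol at B3LYP-D3(BJ)/def2-TZVP, a shift of +2.8 kcal/mol. Among the 92 steps counted for this class, the median shift is +2.3 kcal/mol and eight of ten fall between +1.9 kcal/mol and +2.8 kcal/mol; this step, one of those counted, lies at the upper end of that span. For a further step in this class, the estimate of the reaction energy at B3LYP-D3(BJ)/def2-TZVP is the value at B3LYP-D3(BJ)/def2-SVP plus 2.3 kcal/mol; 0.5 kcal/mol is the margin (how far that span reaches from its median); that margin is on the change of level alone. Worked on this step, -32.5 kcal/mol plus 2.3 kcal/mol makes -30.2 kcal/mol, where B3LYP-D3(BJ)/def2-TZVP gives -29.7 kcal/mol, 0.5 kcal/mol away, inside the margin.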